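`C[CH3:9].[H]/N=[C:5](/C)[O:3]O`

C5-C9, O3-H9, C9-H9 and C5-O3 are the four bonds at stake in `C[CH3:9].[H]/N=[C:5](/C)[O:3]O>>[H]/N=[C:5](/C)[CH2:9]C.O[OH:3]`. A carbon-carbon bond forms, a hydrogen-oxygen bond forms, a carbon-hydrogen bond breaks and a carbon-oxygen bond breaks: this pattern the step shares with the other members of its class, steps that start from two molecules, all from a public data set, all recomputed alike. Membership goes by the changing bonds and by which of them share an atom, not by what else the molecules bear; the largest member has 10 non-hydrogen atoms.

What are the two molecules? One is ethane, two carbons joined by a single bond and bearing only hydrogens. C9 is one of these carbons, and H9 is one of its three hydrogens. The other molecule is built round C5, a carbon with three neighbours: a methyl group, a nitrogen that is doubly bonded to C5 and bears one hydrogen, and O3. O3 in turn carries a hydroxy group, and the unit on C5 is therefore a hydroperoxy group. Both molecules are neutral as drawn, with no formal charge on any atom.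

How are the four changes linked? C9-H9 breaks, and C5-C9 forms in its place at C9. C5-O3 breaks, and O3-H9 forms in its place at O3. At the saddle point, C5, C9, H9 and O3 make up a ring of four atoms.

What is new in the products? C5 now bears an ethyl group, attached through C9, where the hydroperoxy group stood. O3 now bears the former H9, and the second product is hydrogen peroxide.

The geometries come from B3LYP-D3(BJ)/def2-SVP; the barriers, electronic energies in the gas phase, count from the separated molecules. From B3LYP/def2-SVP to B3LYP-D3(BJ)/def2-SVP this step's barrier goes from 81.9 kcal/mol to 76.0 kcal/mol: by -5.9 kcal/mol. Eight of ten of the 72 steps of its class computed alike show a move between -7.0 kcal/mol and -4.1 kcal/mol, with a median of -5.5 kcal/mol: this step lies inside that span. What to allow for on a next step of this class computed alike: 1.5 kcal/mol around the barrier at B3LYP/def2-SVP with the class's median added, as in eight of ten or more of these steps. This step's own barriers, 81.9 kcal/mol at B3LYP/def2-SVP and 76.0 kcal/mol at B3LYP-D3(BJ)/def2-SVP, differ by 5.9 kcal/mol; once the median is added the distance is 0.4 kcal/mol (the sum: 76.4 kcal/mol): within the allowance. This step is one of the 72 steps counted.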